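`C[N:6]([C:9](C(F)F)=[O:3])[Si:5](C)(C)C>>C/[N:6]=[C:9](\C(F)F)[O:3][Si:5](C)(C)C`

`C[N:6]([C:9](c1cccnc1)=[O:3])[Si:5](C)(C)C>>C/[N:6]=[C:9](\c1cccnc1)[O:3][Si:5](C)(C)C`

Read from left to right, both reactions drawn here are of one class: each is a 1,3-shift of a silyl group from nitrogen to oxygen.

The difluoromethyl member and the 3-pyridyl member share every reacting atom. Each reactant is a tertiary amide whose nitrogen, N6, carries a methyl group, a trimethylsilyl group through Si5, and the carbonyl carbon C9, which is double-bonded to O3. In both reactions the Si5-O3 bond forms and the Si5-N6 bond breaks. In the same step the N6-C9 bond rises to a double bond and the C9-O3 bond drops to a single bond.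

The one group that is changed stands directly on C9. In the difluoromethyl member it is a single carbon bearing two fluorine atoms and one hydrogen. In the 3-pyridyl member it is a six-membered ring with one ring nitrogen, joined to C9 through a ring carbon that is separated from that nitrogen by one further ring carbon. C9 is next to both N6 and O3, the atoms at which the bonds to silicon break and form, and its own bonds to them change order. Each product has the trimethylsilyl group on O3, the methyl group on N6, and a carbon-nitrogen double bond between N6 and C9, with the varied group still on C9.

Which barrier is the lower is said only for gaps over 1.0 kcal/mol; every barrier below is an electronic energy at B3LYP-D3(BJ)/def2-SVP; no structure is optimised anew in the solvent model: the geometries are the gas-phase ones; a barrier means, for both members, the height above the reactant at its lowest located minimum.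

The barriers in the gas phase are 20.5 kcal/mol for the difluoromethyl member and 16.8 kcal/mol for the 3-pyridyl member: the two lie 3.7 kcal/mol apart, and the 3-pyridyl member has the lower barrier.

In a conductor-like polarizable continuum model of acetonitrile, the difluoromethyl member has a barrier of 21.4 kcal/mol and the 3-pyridyl member one of 18.1 kcal/mol, a gap of 3.3 kcal/mol with the 3-pyridyl member as the lower.

From the gas phase to the conductor-like model of acetonitrile the difluoromethyl member's barrier moves by +0.9 kcal/mol and the 3-pyridyl member's by +1.3 kcal/mol; the gap between the two, counted as the 3-pyridyl member's barrier less the difluoromethyl member's, changes from -3.7 kcal/mol to -3.3 kcal/mol, by 0.4 kcal/mol.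

Taking the counted pairs of the class together, 244 pairs of 171 reactions, a barrier's move has a median size of 0.8 kcal/mol, a gap's move one of 0.2 kcal/mol, and eight of ten gaps move by no more than 0.5 kcal/mol; where the gap is called in the gas phase, in 162 pairs, the order holds in the conductor-like model of acetonitrile in 152, turns in none and is too close to call in 10; this pair is one of those counted.

As for a further pair of this class, the gap in the gas phase carries over to the conductor-like model of acetonitrile as it is, within 0.5 kcal/mol in eight cases of ten; the barriers themselves move at least twice as far: 0.8 kcal/mol in the median against 0.2 kcal/mol; how true the continuum model is lies outside these numbers.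

For this pair the gap's move is 0.4 kcal/mol: within the 0.5 kcal/mol that covers eight cases of ten; the pair's order holds: the 3-pyridyl member has the lower barrier in the gas phase and in the conductor-like model of acetonitrile.

How often such an estimate holds was counted on some computed cases of the class; for further cases it may hold less often.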